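Student: What happens in this step, `[CH:3](COc1c(cc(c(O)[c:5]1)-c1c(N2CCN(Cc3ccc(cc3)S(=O)(=O)C)CC2)c[nH]n1)Br)=[CH2:7]>>c1c(S(C)(=O)=O)ccc(CN2CCN(CC2)c2c[nH]nc2-c2cc(Br)c3[c:5](c2O)[CH2:7][CH:3]CO3)c1`, and how high is its barrier?

Tutor: Let us begin with the bonds. C7-C5 forms, and it is the one new bond as drawn. C7-C3 drops to a single bond, and nothing is drawn as breaking. Now look at the atoms around them. C5 is the ring carbon with the unpaired electron, and it carries no hydrogen. It stands between the carbon bearing the allyl ether oxygen and the carbon bearing the hydroxyl group. Bromine sits on the other neighbour of the oxygen-bearing carbon. C7 is the terminal methylene of the allyl group, and C3 is its inner alkene carbon, joined through a methylene to the oxygen. In the product, C3 carries the unpaired electron, and the new ring holds C5, C7, C3, that methylene, the oxygen and the oxygen-bearing ring carbon. The step is an attack of an aryl radical on an allyl group that closes a six-membered ring.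

How far apart are C7 and C5 at the transition state, and how much has the double bond C7-C3 stretched? The computed structure has a C7-C5 length of 2.34 Å at the transition state and C7-C3 measuring 1.34 Å at the transition state. For comparison, the computation yields C7-C3 of length 1.32 Å in the path's first minimum. On the other side stand C7-C5 measuring 1.51 Å at the end of the path and C7-C3 measuring 1.48 Å at the product end of the path.

Now your second question: how large is the barrier? The neural network potential OrbMol v2 yielded both geometries and energies. For the energies here, energies are gas-phase electronic energy, measured from the minimum at the start of the path. This step has a 6.9 kcal/mol barrier. And where does the step finish? The calculation places it at a -41.0 kcal/mol reaction energy, from start to end of the path. The path was followed from one initial conformer. The potential was built to copy ωB97M-V in def2-TZVPD.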